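`C/[CH:7]=[CH:3]/C.N#Cc1cccc([C:4](=[O:10])[O:5][OH:2])c1`

Each alkene carbon of the substrate, C3 and C7, carries one methyl group and one hydrogen, and the two methyl groups stand trans across the double bond. On the other partner, O2 is the terminal oxygen of a peroxide unit: it holds H2 and is bonded to O5, which sits on the carbonyl carbon C4. C4 also bears the carbonyl oxygen O10 and a benzene ring with a cyano group meta to it. The step as drawn is `C/[CH:7]=[CH:3]/C.N#Cc1cccc([C:4](=[O:10])[O:5][OH:2])c1>>C[C@H:7]1[C@H:3](C)[O:2]1.N#Cc1cccc([C:4]([OH:10])=[O:5])c1`. As drawn, from left to right, this step is an epoxidation of an alkene by a peracid (the Prilezhaev reaction).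

From the structures alone, the forecaster reasoned that the two methyl groups would make the alkene a better nucleophile and ease the barrier. It reasoned that the cyano group would make O2 more electrophilic and take a little more off. It expected a strongly downhill step, with a weak oxygen-oxygen bond, the O2-H2 bond and a carbon-carbon pi bond traded for two strong carbon-oxygen bonds and a strong hydroxyl bond, while C4-O10 drops to a single bond and C4-O5 rises to a double bond.

The first question is how high the saddle point stands. Here the level is ωB97M-V/def2-TZVP//B3LYP-D3(BJ)/def2-SVP in the gas phase, energies are told in electronic energy and a barrier is measured from the separated molecules, save where something else is named. The calculation finds an 18.1 kcal/mol barrier at ωB97M-V/def2-TZVP//B3LYP-D3(BJ)/def2-SVP in the gas phase, in electronic energy, above the separated molecules. The blind forecast of 15.0 kcal/mol for the barrier in electronic energy above the separated molecules at ωB97M-V/def2-TZVP//B3LYP-D3(BJ)/def2-SVP in the gas phase turned out 3.1 kcal/mol too low.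

The kind of energy comes next. With zero-point energy included, the climb appears as an 18.1 kcal/mol barrier at ωB97M-V/def2-TZVP//B3LYP-D3(BJ)/def2-SVP in the gas phase, in electronic energy with zero-point energy, above the separated molecules. Enthalpy brings an 18.1 kcal/mol barrier at ωB97M-V/def2-TZVP//B3LYP-D3(BJ)/def2-SVP in the gas phase, in enthalpy, above the separated molecules. The harmonic free energy brings a 28.7 kcal/mol barrier at ωB97M-V/def2-TZVP//B3LYP-D3(BJ)/def2-SVP in the gas phase, in free energy (harmonic, 1 atm), above the separated molecules. The treatment of low modes after Grimme gives each vibration an entropy between that of a harmonic oscillator and that of a free rotor, the softer the vibration the closer to the rotor, while zero-point energy and enthalpy stay harmonic. That treatment yields a 30.2 kcal/mol barrier at ωB97M-V/def2-TZVP//B3LYP-D3(BJ)/def2-SVP in the gas phase, in free energy (low modes after Grimme, 1 atm), above the separated molecules. Under the other standard state, it has a 28.3 kcal/mol barrier at ωB97M-V/def2-TZVP//B3LYP-D3(BJ)/def2-SVP in the gas phase, in free energy (low modes after Grimme, 1 M), above the separated molecules.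

The geometries can then be kept while the level changes. One set of structures, the saddle point and the minima on both sides as optimised at B3LYP-D3(BJ)/def2-SVP, gives a barrier in electronic energy above the separated molecules in the gas phase of 7.8 kcal/mol at B3LYP-D3(BJ)/def2-SVP, 22.2 kcal/mol at M06-2X/def2-TZVP, 15.5 kcal/mol at ωB97X-D/6-311+G(d,p), 18.1 kcal/mol at ωB97X-D/def2-TZVP and 18.1 kcal/mol at ωB97M-V/def2-TZVP. One of these can be set beside the level of the geometry itself. Set against B3LYP-D3(BJ)/def2-SVP, M06-2X/def2-TZVP//B3LYP-D3(BJ)/def2-SVP raises the barrier, counted from the separated molecules, by 14.4 kcal/mol; both barriers are in electronic energy in the gas phase.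

A continuum solvent model comes last. At B3LYP-D3(BJ)/def2-SVP, in electronic energy, a conductor-like polarizable continuum model of acetonitrile in place of the gas phase lowers the barrier, counted from the separated molecules, by 1.8 kcal/mol.

The step leads to the epoxide and the carboxylic acid. The path closes with a reaction energy of -59.3 kcal/mol at ωB97M-V/def2-TZVP//B3LYP-D3(BJ)/def2-SVP in the gas phase, in electronic energy, between the minima at the two ends of the path. The blind forecast of -52.0 kcal/mol for the reaction energy in electronic energy between the separate, relaxed molecules of the two sides at ωB97M-V/def2-TZVP//B3LYP-D3(BJ)/def2-SVP in the gas phase turned out 1.8 kcal/mol too high, which counts as a hit.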